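`[cH:4]1[cH:6][n:5][n:9][cH:2][n:8]1.CC(=O)O[CH:11]=[C:1](C)C>>CC(=O)O[C@H:11]1[C@H:6]2[CH:4]=[N:8][C@H:2]([N:9]=[N:5]2)[C:1]1(C)C`

`[cH:4]1[cH:6][n:5][n:9][cH:2][n:8]1.C[C:1](C)=[CH:11]C=O>>C[C:1]1(C)[C@H:2]2[N:9]=[N:5][C@H:6]([CH:4]=[N:8]2)[C@@H:11]1C=O`

The pair shown is made of two reactions of a single class: each time, from left to right as drawn, a Diels-Alder reaction of an azine with an alkene or allene.

The one change between the acetoxy member and the formyl member is the group on C11: the acetoxy member carries an acetoxy group there, joined through its oxygen, and the formyl member a formyl group, joined through its carbon. On the left-hand side of each reaction stand two separate molecules: the same azine, a six-membered ring of the atoms C2, N8, C4, C6, N5 and N9, and an alkene with its double bond between C11 and C1, where C1 bears two methyl groups. On the right-hand side stands one molecule, a cage with C2 and C6 as bridgeheads, joined by three two-atom bridges: C11 with C1, N5 with N9, and C4 with N8. For both members the right-hand side has two bonds that the left-hand side lacks, C6-C11 and C2-C1, and no bond is gone. C11-C1 drops to a single bond, as do C6-N5, N9-C2, C4-C6 and C2-N8 in the azine ring, while N5-N9 and C4-N8 rise to double bonds. The changed group sits directly on C11 on both sides, an atom whose bonds change.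

Reaction energies are ranked with their signs, the more negative being the lower, and not ranked at 1.0 kcal/mol or less apart; reactants and products keep the structures optimised at B3LYP-D3(BJ)/def2-SVP, at whichever level their energy is computed; what is compared throughout is the electronic reaction energy in the gas phase; for both members the reaction energy is taken between the separate, relaxed molecules of the two sides, right-hand side less left-hand side.

At M06-2X/def2-TZVP the acetoxy member shows a reaction energy of -14.2 kcal/mol, the formyl member one of -11.7 kcal/mol; the two differ by 2.5 kcal/mol, with the acetoxy member the lower.

Taken at ωB97M-V/def2-TZVP, the reaction energy is -17.7 kcal/mol in the acetoxy member's case and -14.5 kcal/mol in the formyl member's: the acetoxy member is lower in reaction energy by 3.2 kcal/mol.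

On paper, the formyl member's reaction forwards and the acetoxy member's backwards add up to an exchange, whose energy is the formyl member's reaction energy less the acetoxy member's.

Putting ωB97M-V/def2-TZVP in place of M06-2X/def2-TZVP shifts the acetoxy member's reaction energy by -3.5 kcal/mol and the formyl member's by -2.8 kcal/mol; that takes the difference from +2.5 kcal/mol to +3.2 kcal/mol: a change of 0.7 kcal/mol.

For this class the count runs over 319 pairs, which draw on 277 reactions: a pair's difference changes by a median of 0.3 kcal/mol, against 2.9 kcal/mol for a reaction energy alone, both as sizes; in eight pairs out of ten the change is 0.7 kcal/mol or less; of 234 pairs with a lower member at M06-2X/def2-TZVP, that member is still the lower at ωB97M-V/def2-TZVP in 206, the other one in none, and the call is too close in 28; the pairs counted for the class include this pair.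

On a further pair from this class, the difference at M06-2X/def2-TZVP is kept as the estimate at ωB97M-V/def2-TZVP, with 0.7 kcal/mol either way covering eight cases out of ten; of the 234 ranked pairs the ranking survives in 206; for a single reaction energy the median shift is 2.9 kcal/mol: at least twice a difference's 0.3 kcal/mol; whether either level is right in itself, these counts do not say.

Carried over unchanged, this pair's difference would be off by 0.7 kcal/mol, within the 0.7 kcal/mol allowed; and the acetoxy member keeps the lower reaction energy from M06-2X/def2-TZVP to ωB97M-V/def2-TZVP.

How often such an estimate holds was counted on some computed cases of the class; for further cases it may hold less often.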